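The reaction as drawn is `C[S@+:8]([CH2-:5])[CH2:4][CH2:1]c1ccc(C#N)cc1>>C[S:8][CH3:5].N#Cc1ccc([CH:1]=[CH2:4])cc1`. S8 carries a formal positive charge and three carbons: a methyl group, the methylene carbon C5 with its formal negative charge, and the methylene carbon C4. C4 is bonded to C1, and C1 bears H1 and a benzene ring with a cyano group para to the chain. The step drawn here, read from left to right, is an alpha',beta elimination of a free sulfonium ylide over five centres, the ylide carbon taking the beta hydrogen, giving an alkene and a sulfide. Read from the drawing, H1-C5 forms, H1-C1 breaks and C4-S8 breaks, and C1-C4 rises to a double bond. How high is the saddle point between these structures? Is that height one number, or does it shift with the kind of energy quoted? And from which point on the surface is it counted?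

Barriers are counted from the reactant at its lowest located minimum; unless something else is named they are given in electronic energy, in the gas phase, at ωB97M-V/def2-TZVP//B3LYP-D3(BJ)/def2-SVP. For the saddle point of this step, the calculation finds a 15.8 kcal/mol barrier in electronic energy above the reactant at its lowest located minimum at ωB97M-V/def2-TZVP//B3LYP-D3(BJ)/def2-SVP in the gas phase.

Zero-point energy is the vibrational energy that a molecule retains in its vibrational ground state. With that term in the count, the step has a 13.5 kcal/mol barrier in electronic energy with zero-point energy above the reactant at its lowest located minimum at ωB97M-V/def2-TZVP//B3LYP-D3(BJ)/def2-SVP in the gas phase. The same comparison can be made at the level of the geometries: going from electronic energy to electronic energy with zero-point energy at B3LYP-D3(BJ)/def2-SVP in the gas phase lowers the barrier, counted from the reactant at its lowest located minimum, by 2.3 kcal/mol. The next kind of energy is enthalpy, and here the step has a 13.1 kcal/mol barrier in enthalpy above the reactant at its lowest located minimum at ωB97M-V/def2-TZVP//B3LYP-D3(BJ)/def2-SVP in the gas phase. Going from electronic energy to enthalpy at B3LYP-D3(BJ)/def2-SVP in the gas phase lowers the barrier, counted from the reactant at its lowest located minimum, by 2.7 kcal/mol. Free energy comes next, and the calculation places a 14.0 kcal/mol barrier in free energy (harmonic, 1 atm) above the reactant at its lowest located minimum at ωB97M-V/def2-TZVP//B3LYP-D3(BJ)/def2-SVP in the gas phase on the step. A separate handling of the low modes yields a 13.9 kcal/mol barrier in free energy (low modes after Grimme, 1 atm) above the reactant at its lowest located minimum at ωB97M-V/def2-TZVP//B3LYP-D3(BJ)/def2-SVP in the gas phase.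

Then comes the standard state. The harmonic treatment now gives a 14.0 kcal/mol barrier in free energy (harmonic, 1 M) above the reactant at its lowest located minimum at ωB97M-V/def2-TZVP//B3LYP-D3(BJ)/def2-SVP in the gas phase. The treatment of the low modes after Grimme carries a 13.9 kcal/mol barrier in free energy (low modes after Grimme, 1 M) above the reactant at its lowest located minimum at ωB97M-V/def2-TZVP//B3LYP-D3(BJ)/def2-SVP in the gas phase.

What of the starting point? The path has a minimum at its reactant end, and a count can begin there as well. A count from there comes out as a 15.8 kcal/mol barrier in electronic energy above the minimum at the reactant end of the path at ωB97M-V/def2-TZVP//B3LYP-D3(BJ)/def2-SVP in the gas phase.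

The step ends in the two products `CSC` and `C=Cc1ccc(C#N)cc1`. The step has a reaction energy in electronic energy between the minima at the two ends of the path at ωB97M-V/def2-TZVP//B3LYP-D3(BJ)/def2-SVP in the gas phase that comes to -32.9 kcal/mol. The path shows a reaction energy in electronic energy between the minima at the two ends of the path at B3LYP-D3(BJ)/def2-SVP in the gas phase that comes to -39.4 kcal/mol.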